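Notes to self on what "the barrier" means for one saddle point. Start with the drawing: `C[CH:8]=[N+:9]=[N-:6].COC[C:2]#[C:3]C>>COC[C:2]1=[C:3](C)[N:6]=[N:9][C@H:8]1C`. In the diazo partner, C8 carries a methyl group and one hydrogen and is bonded to N9, which holds the formal plus charge, while N6 at the end holds the formal minus charge. On the alkyne, C2 carries a methoxymethyl group and C3 carries a methyl group, and neither alkyne carbon has a hydrogen. Two new bonds form, C8-C2 and N6-C3. So the carbon end of the diazo unit goes to the alkyne carbon with the methoxymethyl group, and the nitrogen end goes to the alkyne carbon with the methyl group. C2, C3, N6, N9 and C8 then make a ring of five atoms. C8-N9 drops to a single bond, and C2-C3, a triple bond on the left, is a double bond in the ring.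

As drawn, from left to right, this step is a 1,3-dipolar cycloaddition of a diazo compound to an alkyne.

Open questions for this step: how high is the saddle point, where is the count taken from, and what happens to the number when the method changes?

Convention for these notes: energies are given in electronic energy at ωB97M-V/def2-TZVP//B3LYP-D3(BJ)/def2-SVP in the gas phase, unless something else is named, and a barrier is counted from the separated molecules. For this saddle point the calculation finds a barrier in electronic energy above the separated molecules at ωB97M-V/def2-TZVP//B3LYP-D3(BJ)/def2-SVP in the gas phase that comes to 13.4 kcal/mol.

The two partners also form a complex at the reactant end of the path, and that minimum is a second place to start a count. The same saddle point also carries a barrier in electronic energy above the complex of the two partners at ωB97M-V/def2-TZVP//B3LYP-D3(BJ)/def2-SVP in the gas phase that comes to 17.7 kcal/mol. How far apart do the two zeros lie with the method that gave the geometries? Counted from the complex of the two partners the barrier in electronic energy at B3LYP-D3(BJ)/def2-SVP in the gas phase is 7.2 kcal/mol higher than counted from the separated molecules. The depth of the complex is no sharp number here: in a double-zeta basis close partners borrow each other's basis functions, and that lowers both the complex and the transition state by a few kcal/mol against the separated molecules.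

Now the method. What does each method give for this one saddle point? Keeping the structures of the saddle point and of the minima on both sides as B3LYP-D3(BJ)/def2-SVP gave them, the barrier in electronic energy above the separated molecules in the gas phase is 9.7 kcal/mol at B3LYP-D3(BJ)/def2-SVP, 16.3 kcal/mol at B3LYP/6-31G(d), 12.7 kcal/mol at ωB97X-D/def2-SVP, 15.9 kcal/mol at ωB97X-D/def2-TZVP and 13.4 kcal/mol at ωB97M-V/def2-TZVP.

Worth writing each shift down on its own line, against the method that gave the geometries. Shift by shift, then: set against B3LYP-D3(BJ)/def2-SVP, B3LYP/6-31G(d)//B3LYP-D3(BJ)/def2-SVP raises the barrier, counted from the separated molecules, by 6.6 kcal/mol, both in electronic energy in the gas phase. Next, set against B3LYP-D3(BJ)/def2-SVP, ωB97X-D/def2-SVP//B3LYP-D3(BJ)/def2-SVP raises the barrier, counted from the separated molecules, by 3.0 kcal/mol, both in electronic energy in the gas phase. And the third entry: set against B3LYP-D3(BJ)/def2-SVP, ωB97X-D/def2-TZVP//B3LYP-D3(BJ)/def2-SVP raises the barrier, counted from the separated molecules, by 6.2 kcal/mol, both in electronic energy in the gas phase.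

Last question: where does the path end, in energy, once the ring `COCC1=C(C)N=N[C@H]1C` stands at the far side?

The step has a reaction energy of -49.6 kcal/mol in electronic energy between the minima at the two ends of the path at B3LYP-D3(BJ)/def2-SVP in the gas phase. The path shows a reaction energy of -55.5 kcal/mol in electronic energy between the minima at the two ends of the path at ωB97M-V/def2-TZVP//B3LYP-D3(BJ)/def2-SVP in the gas phase.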